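`C[C:3]1=[CH:5][CH:6]=[CH:8]C1.O=C[C:2](Cl)=[CH2:9]`

Six atoms form the ring in which the bonds change: C3, C5, C6 and C8 of the diene `C[C:3]1=[CH:5][CH:6]=[CH:8]C1`, and C2 and C9 of its partner `[CH2:9]=[C:2](Cl)C=O`. C3 bears the methyl group; C2 bears the chlorine atom and the aldehyde group; C9 is a methylene end. Two bonds form in this step, C3-C2 and C8-C9. In the drawn product `C[C@@:3]12[CH:5]=[CH:6][C@@H:8](C1)[CH2:9][C@@:2]2(Cl)C=O`, C5-C6 rises to a double bond, while C3-C5, C6-C8 and C2-C9 each drop to a single bond. The transition state is exo, with the aldehyde carbonyl group s-cis to the C2-C9 double bond. How high is its barrier, and how does the answer depend on the kind of energy and on the level of theory that is quoted? A convention comes before any value: unless something else is named, an energy here is an electronic energy at ωB97M-V/def2-TZVP on geometries from B3LYP-D3(BJ)/def2-SVP in the gas phase, and a barrier is counted from the separated molecules. Under this convention the saddle point has a barrier in electronic energy above the separated molecules at ωB97M-V/def2-TZVP//B3LYP-D3(BJ)/def2-SVP in the gas phase that comes to 9.0 kcal/mol. This is the bare value from which the other kinds of energy start. With the vibrational ground state included, the calculation gives a barrier in electronic energy with zero-point energy above the separated molecules at ωB97M-V/def2-TZVP//B3LYP-D3(BJ)/def2-SVP in the gas phase that comes to 11.0 kcal/mol. The enthalpy of activation is the enthalpy of the transition state minus the enthalpy of the reactants. For this step it appears as a barrier in enthalpy above the separated molecules at ωB97M-V/def2-TZVP//B3LYP-D3(BJ)/def2-SVP in the gas phase that comes to 10.3 kcal/mol. The next kind is the free energy, computed as a barrier in free energy (harmonic, 1 atm) above the separated molecules at ωB97M-V/def2-TZVP//B3LYP-D3(BJ)/def2-SVP in the gas phase that comes to 24.5 kcal/mol. As a correction on its own, going from electronic energy to free energy (harmonic, 1 atm) at B3LYP-D3(BJ)/def2-SVP in the gas phase raises the barrier, counted from the separated molecules, by 15.5 kcal/mol. The low modes can be treated in another way, and the result is a barrier in free energy (low modes after Grimme, 1 atm) above the separated molecules at ωB97M-V/def2-TZVP//B3LYP-D3(BJ)/def2-SVP in the gas phase that comes to 24.8 kcal/mol. The standard state is the remaining choice, and there the calculation finds a barrier in free energy (low modes after Grimme, 1 M) above the separated molecules at ωB97M-V/def2-TZVP//B3LYP-D3(BJ)/def2-SVP in the gas phase that comes to 23.0 kcal/mol. What do other levels give for the same geometries? Side by side, the barrier in electronic energy above the separated molecules in the gas phase, always with the saddle point and the minima on both sides as optimised at B3LYP-D3(BJ)/def2-SVP, comes to 1.0 kcal/mol at B3LYP-D3(BJ)/def2-SVP, 4.7 kcal/mol at M06-2X/6-31G(d), 7.2 kcal/mol at ωB97X-D/6-311+G(d,p) and 9.0 kcal/mol at ωB97M-V/def2-TZVP. Against the level of the geometry, in electronic energy in the gas phase, the change from B3LYP-D3(BJ)/def2-SVP to M06-2X/6-31G(d)//B3LYP-D3(BJ)/def2-SVP raises the barrier, counted from the separated molecules, by 3.7 kcal/mol. Likewise, in electronic energy in the gas phase, the change from B3LYP-D3(BJ)/def2-SVP to ωB97X-D/6-311+G(d,p)//B3LYP-D3(BJ)/def2-SVP raises the barrier, counted from the separated molecules, by 6.2 kcal/mol. The medium comes at the end, with two continuum models for each of two solvents. For toluene, going from the gas phase to a conductor-like polarizable continuum model of toluene at B3LYP-D3(BJ)/def2-SVP, in electronic energy, moves the barrier, counted from the separated molecules, by 0.3 kcal/mol, which counts as about the same, and going from the gas phase to the SMD (solvation model based on density) continuum model of toluene at B3LYP-D3(BJ)/def2-SVP, in electronic energy, moves the barrier, counted from the separated molecules, by 0.5 kcal/mol, which counts as about the same. For acetonitrile, going from the gas phase to a conductor-like polarizable continuum model of acetonitrile at B3LYP-D3(BJ)/def2-SVP, in electronic energy, moves the barrier, counted from the separated molecules, by 0.8 kcal/mol, which counts as about the same, and going from the gas phase to the SMD (solvation model based on density) continuum model of acetonitrile at B3LYP-D3(BJ)/def2-SVP, in electronic energy, moves the barrier, counted from the separated molecules, by 0.2 kcal/mol, which counts as about the same.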